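Read the structures as drawn. In the methyl member, carbon monoxide `[C-]#[O+]` meets the acyl isocyanate `CC(=O)N=C=O`, and the product is `CC(=O)C(=O)N=C=O`. With labels the reaction reads `[C-:3]#[O+:4].C[C:5](=O)[N:6]=C=O>>C[C:5](=O)[C:3](=[O:4])[N:6]=C=O`. C5 is a carbonyl carbon, and N6 is the nitrogen of the isocyanate group bonded to it. C3 is the carbon of carbon monoxide and O4 its oxygen. Between the reactants and the product, C3-C5 forms, C3-N6 forms and C5-N6 breaks. C3, C5 and N6 make up a ring of three atoms at the saddle point.

The amino member has `N[C:5](=O)[N:6]=C=O` as its isocyanate and `N[C:5](=O)[C:3](=[O:4])[N:6]=C=O` as its product. The one change is the group on C5: a methyl group in one case, an amino group in the other. That group sits directly on an atom that gains one bond and gives up another.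

From the structures alone, the forecaster reasoned that C3 would attack C5 chiefly as a nucleophile. It thought that a methyl group would leave C5 strongly electrophilic. The amino group was expected to push its lone pair into the carbonyl group, which should make C5 a poorer target and should stabilise the reactant. The forecaster argued that this delocalisation would be disturbed as C3 bonds to C5. It reasoned that the amino group could also weaken C5-N6 and support positive character on C5, but it judged that this help would be outweighed. The forecaster expected the methyl member to have the lower barrier, by a small margin.

A word on the energies: what follows is electronic energy at B3LYP-D3/TZVP in the gas phase wherever nothing else is named, with each barrier counted from the separate reactants, each as the data set optimised it on its own. The energies are the RGD1 data set's own, at B3LYP-D3/TZVP; the set assigned each saddle point to its reaction with a trained classifier and reports no path followed from any of them at a DFT level; bond orders and charges are ours, at B3LYP-D3(BJ)/def2-SVP on the data set's geometries. On which member comes out below the other, the blind forecast that the methyl member would have the lower barrier holds: the barrier in electronic energy at B3LYP-D3/TZVP in the gas phase (above the separate reactants, each as the data set optimised it on its own) for the amino member, 55.5 kcal/mol, is higher than that for the methyl member, 46.9 kcal/mol. As for the size of the separation, the blind forecast of 3.0 kcal/mol for the gap by which the methyl member would lie below the other, both barriers taken in electronic energy at B3LYP-D3/TZVP in the gas phase (above the separate reactants, each as the data set optimised it on its own), came out 5.6 kcal/mol too small. Stated from one member to the other, the barrier in electronic energy at B3LYP-D3/TZVP in the gas phase (above the separate reactants, each as the data set optimised it on its own) of the amino member lies 8.6 kcal/mol above that of the methyl member.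

Now the two saddle points, bond by bond. A note on terms: by bond order is meant the Wiberg bond order in the IAO basis, at B3LYP-D3(BJ)/def2-SVP on the data set's geometries. The optimised structure of the methyl case has lengths of 1.70 Å for C3-C5 and 2.08 Å for C3-N6 and 1.93 Å for C5-N6 at the transition state of the methyl member. Its amino counterpart shows lengths of 1.71 Å for C3-C5 and 2.17 Å for C3-N6 and 1.94 Å for C5-N6 at the transition state of the amino member. Side by side, the two members are about the same in the C3-C5 distance, the C5-N6 distance, the mean share of their change in bond order that the three forming and breaking bonds have made and the synchronicity, all at the transition state. On the position of the saddle point, the transition state is central in both members.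

That leaves the bond from C3 to the nitrogen. In the calculation, at the transition state of the methyl member, C3-N6 is less advanced than C3-C5, and at the transition state of the methyl member, C3-N6 is less advanced than C5-N6. Likewise, at the transition state of the amino member, C3-N6 is less advanced than C3-C5, and at the transition state of the amino member, C3-N6 is less advanced than C5-N6. Comparing this bond between the members, C3-N6 at the transition state of the amino member, 2.17 Å, is longer than that bond at the transition state of the methyl member, 2.08 Å.

For the product side, the reaction energy in electronic energy at B3LYP-D3/TZVP in the gas phase (between the molecules of the two sides, each as the data set optimised it on its own) for the methyl member, -3.3 kcal/mol, is higher than that for the amino member, -8.3 kcal/mol.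

Which length at the transition state goes with the barrier here?

In this pair the lower barrier in electronic energy at B3LYP-D3/TZVP in the gas phase goes with the shorter C3-N6 distance at the transition state.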